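`FC(F)(F)/[CH:5]=[CH:3]/[CH:4]=[CH2:2].N#Cc1cccc([CH:1]=[O:7])c1`

The diene `FC(F)(F)/[CH:5]=[CH:3]/[CH:4]=[CH2:2]` carries the trifluoromethyl group on C5, one of its two ends, and its other end, C2, is a methylene end. The aldehyde partner carries an aryl ring on C1, the carbonyl carbon, which is double-bonded to O7: it is `N#Cc1cccc([CH:1]=[O:7])c1` in the 3-cyanophenyl member and `Clc1ccccc1[CH:1]=[O:7]` in the 2-chlorophenyl member. The reaction as drawn for the 3-cyanophenyl member is `FC(F)(F)/[CH:5]=[CH:3]/[CH:4]=[CH2:2].N#Cc1cccc([CH:1]=[O:7])c1>>N#Cc1cccc([C@@H:1]2[CH2:2][CH:4]=[CH:3][C@H:5](C(F)(F)F)[O:7]2)c1`. The 2-chlorophenyl member carries the same labels. C2-C1 and C5-O7 form, and a six-membered ring closes. The one change lies on the aryl ring. Neither group stands on a reacting atom: each sits on the ring that C1 carries, the chloro group ortho to C1 and the cyano group meta to it.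

From these structures the forecaster reasoned that both groups would pull electron density from C1 and help C2-C1 form. It expected the cyano group to act as the stronger acceptor, with no geometric cost from the meta position. The ortho chloro group should be pushed toward the diene carbons, and it might twist the aldehyde out of conjugation with its ring. The forecaster concluded that both effects would give the 3-cyanophenyl member the lower barrier, and it guessed the size of that gap.

Unless something else is named, barriers are counted from the separated molecules and given in electronic energy, in the gas phase, at ωB97M-V/def2-TZVP//B3LYP-D3(BJ)/def2-SVP. The blind forecast that the 3-cyanophenyl member would have the lower barrier does not hold: the barrier in electronic energy above the separated molecules at ωB97M-V/def2-TZVP//B3LYP-D3(BJ)/def2-SVP in the gas phase for the 2-chlorophenyl member, 24.2 kcal/mol, is lower than that for the 3-cyanophenyl member, 25.6 kcal/mol. On the size of the gap, the blind forecast of 1.5 kcal/mol for the gap by which the 3-cyanophenyl member would lie below the other, both barriers taken in electronic energy above the separated molecules at ωB97M-V/def2-TZVP//B3LYP-D3(BJ)/def2-SVP in the gas phase, came out 2.9 kcal/mol too large. Set side by side, the barrier in electronic energy above the separated molecules at ωB97M-V/def2-TZVP//B3LYP-D3(BJ)/def2-SVP in the gas phase of the 3-cyanophenyl member lies 1.4 kcal/mol above that of the 2-chlorophenyl member.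

The reacting atoms form a ring of six atoms in the endo transition state of each member. Charges are IAO charges and bond orders are Wiberg bond orders in the IAO basis, at B3LYP-D3(BJ)/def2-SVP. The bonds to ask about are C2-C1 and C5-O7, the two that close the ring. At the transition state of the 3-cyanophenyl member, C2-C1 and C5-O7 are about equally far along, and at the transition state of the 2-chlorophenyl member, C2-C1 and C5-O7 are about equally far along. Across the pair, the two members are about the same in the C2-C1 distance, the C5-O7 distance, the charge on C2, the charge on C5, the charge on C1 and the charge on O7, all at the transition state. The transition state is central in both members. The step ends at the products `N#Cc1cccc([C@@H]2CC=C[C@H](C(F)(F)F)O2)c1` and `FC(F)(F)[C@@H]1C=CC[C@H](c2ccccc2Cl)O1`, and the reaction energy in electronic energy between the separate, relaxed molecules of the two sides at ωB97M-V/def2-TZVP//B3LYP-D3(BJ)/def2-SVP in the gas phase for the 3-cyanophenyl member, -25.5 kcal/mol, is higher than that for the 2-chlorophenyl member, -26.9 kcal/mol. Finally, the barrier in electronic energy above the separated molecules at B3LYP-D3(BJ)/def2-SVP in the gas phase for the 3-cyanophenyl member, 19.9 kcal/mol, is higher than that for the 2-chlorophenyl member, 18.3 kcal/mol.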